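Which bonds change in the step `CO[B:7](OC)[CH2:6][C:9](C(F)F)=[O:8]>>CO[B:7](OC)[O:8][C:9](C(F)F)=[CH2:6]`, how do they change along the path, and how high is its barrier?

B7 carries two methoxy groups and is bonded to the methylene carbon C6. C6 is bonded to the carbonyl carbon C9, which also carries O8 and a difluoromethyl group. The step drawn here, read from left to right, is a 1,3-shift of boron from carbon to oxygen in an alpha-boryl ketone. As drawn, B7-O8 forms and B7-C6 breaks; C9-O8 drops to a single bond and C6-C9 rises to a double bond.

The forecaster reasoned that the empty orbital on B7 and a lone pair on O8 would attract each other. It reasoned that the methoxy groups would donate into that orbital and would raise the barrier somewhat. It expected the difluoromethyl group to weaken O8 as a donor but to stabilise the charge developing on C6. The forecaster judged that these influences would roughly balance in the barrier. The forecaster argued that the ring of B7, C6, C9 and O8 would be too tight for one bond to change much without the other. It expected one stage through a single saddle and a central transition state. The forecaster reasoned that the lone pair on O8 could reach the empty orbital at long range, so B7-O8 should change before B7-C6.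

What follows is electronic energy at B3LYP-D3(BJ)/def2-SVP in the gas phase wherever nothing else is named, with each barrier counted from the minimum at the reactant end of the path. By bond order is meant the Wiberg bond order in the IAO basis, by charge the IAO charge.

The two bonds to read along the path are B7-O8 and B7-C6. At 1% of the stretch of the path in which the bonds change the electronic energy at B3LYP-D3(BJ)/def2-SVP in the gas phase is 10.1 kcal/mol above the minimum at the reactant end of the path, with B7-O8 at 2.32 Å (bond order 0.08), B7-C6 at 1.61 Å (0.89).

Where does the transition state lie? The transition state lies at 48% of the stretch of the path in which the bonds change. The blind forecast that the transition state would be central holds: judged by how far the bond changes have come at the transition state, 49% on average (under 40% early, over 60% late), the transition state is central; the per cent of the stretch says where it lies on the way, which is another measure.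

How high is the barrier? The calculation gives a barrier of 29.5 kcal/mol in electronic energy above the minimum at the reactant end of the path at ωB97M-V/def2-TZVP//B3LYP-D3(BJ)/def2-SVP in the gas phase. The path itself has a barrier of 30.6 kcal/mol in electronic energy above the minimum at the reactant end of the path at B3LYP-D3(BJ)/def2-SVP in the gas phase. The blind forecast of 22.0 kcal/mol for the barrier in electronic energy above the minimum at the reactant end of the path at B3LYP-D3(BJ)/def2-SVP in the gas phase came out 8.6 kcal/mol too low.

And do the two boron bonds change together or one after the other? B7-O8 reaches half of its change at 44% of the stretch of the path in which the bonds change, and B7-C6 reaches half of its change at 51% of that stretch. On the sequence, the blind forecast that B7-O8 would change before B7-C6 along the path has the numbers leaning in its favour: they put B7-O8 ahead, though not by enough on every measure for a firm call. The forecast that the path would run in one stage holds: the path has a single stage.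

B7-O8 and B7-C6 are the bonds to read again. At 98% of the stretch of the path in which the bonds change the electronic energy at B3LYP-D3(BJ)/def2-SVP in the gas phase is 0.3 kcal/mol above the minimum at the reactant end of the path, with B7-O8 at 1.41 Å (bond order 0.91), B7-C6 at 2.53 Å (0.03). At 98% of that stretch the path is not yet at its end: the energy there lies 12.8 kcal/mol above the minimum at the product end of the path. The calculation assigns the step a -12.5 kcal/mol reaction energy in electronic energy between the minima at the two ends of the path at B3LYP-D3(BJ)/def2-SVP in the gas phase.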